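For the step `C[N:7]1[C:10](=[O:5])[C:4](=[O:6])[CH:1]=[C:2]1c1ccco1>>C/[N:7]=[C:2](\c1ccco1)[CH:1]=[C:4]=[O:6].[C-:10]#[O+:5]`, what happens at N7-C10 and C10-C4, which other bonds change, and how high is the barrier?

As drawn, from left to right, this step is a loss of carbon monoxide from a pyrrole-2,3-dione to an imidoylketene.

N7-C10 and C10-C4 are the two bonds that have to break, and no bond forms between atoms that were apart; every other change in the drawing is a change of bond order. The reactant `C[N:7]1[C:10](=[O:5])[C:4](=[O:6])[CH:1]=[C:2]1c1ccco1` has a five-membered ring made up of N7, C10, C4, C1 and C2. C10 is a carbonyl carbon that stands between N7 and C4 and carries O5. C4 is a second carbonyl carbon, carrying O6, and it is joined to C1. C1 bears one hydrogen and is double-bonded to C2 in the ring. C2 bears a furan ring and closes the five-membered ring through its single bond to N7, and N7 bears a methyl group.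

Breaking N7-C10 and C10-C4 opens the ring and releases C10 with O5 as carbon monoxide, `[C-:10]#[O+:5]`. In this diatomic product, C10-O5 rises to a triple bond, with a formal negative charge on C10 and a formal positive charge on O5. In the open-chain product `C/[N:7]=[C:2](\c1ccco1)[CH:1]=[C:4]=[O:6]`, N7-C2 rises to a double bond, C1-C2 drops to a single bond and C4-C1 rises to a double bond. N7 now bears the methyl group and C2 as an imine nitrogen. C2 bears the furan ring, N7 and C1, and C4 is the central carbon of a ketene, with C1 on one side and O6 on the other.

Electronic energies in the gas phase, barriers from the reactant at its lowest located minimum; both levels on geometries from B3LYP-D3(BJ)/def2-SVP. This step's barrier reads 46.4 kcal/mol at B3LYP-D3(BJ)/def2-SVP and 44.0 kcal/mol at ωB97M-V/def2-TZVP, a move by -2.4 kcal/mol. Its class, 125 steps computed alike, has a median of -2.7 kcal/mol for that change, with eight of ten from -3.6 kcal/mol to -1.7 kcal/mol: this step lies inside that span. What to allow for on a next step of this class computed alike: 1.0 kcal/mol around the barrier at B3LYP-D3(BJ)/def2-SVP with the class's median added, as in eight of ten or more of these steps. For this step the sum is 43.7 kcal/mol and the barrier at ωB97M-V/def2-TZVP 44.0 kcal/mol: 0.3 kcal/mol apart, within the allowance; with nothing added the two barriers lie 2.4 kcal/mol apart; this step is itself among the 125 steps counted.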